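What sits on or next to the reacting atoms? In `O=C[C:9]#[N+:5][S-:1]` a formyl group stands on C9, and C9 is triply bonded to N5. N5 carries the positive formal charge. Its other neighbour is the terminal sulfur S1, which carries the negative formal charge. In `CC/[CH:6]=[CH:7]/C=O` a double bond joins C6 and C7, and the two substituents are drawn trans across it: C6 bears an ethyl group and one hydrogen, C7 a formyl group and one hydrogen.

What stands on the right of the arrow? The product as drawn is `CC[C@@H:6]1[S:1][N:5]=[C:9](C=O)[C@H:7]1C=O`.

The step drawn here, read from left to right, is a 1,3-dipolar cycloaddition of a nitrile sulfide to an alkene.

Which bonds change? Two bonds form, and each joins one molecule to the other. C9-C7 is a new carbon-carbon bond, and it links the two carbons that bear the formyl groups. S1-C6 is a new sulfur-carbon bond, and it links the terminal sulfur to the carbon that bears the ethyl group. Two further bonds keep their atoms. C9-N5 is triple in the nitrile sulfide and double in the product, and C7-C6 drops to a single bond.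

What is new in the product? A five-membered ring closes through S1, N5, C9, C7 and C6, and the drawn structure carries no formal charge. The two formyl groups stand on the neighbouring ring atoms C9 and C7, and the ethyl group stands on C6, next to the ring sulfur. C6 and C7 each keep one hydrogen and are drawn as stereocentres.

Geometries from B3LYP-D3(BJ)/def2-SVP; on them electronic energies in the gas phase, barriers from the complex of the two partners. From the separated molecules this step's barrier at B3LYP-D3(BJ)/def2-SVP reads 1.1 kcal/mol; they first bind to a complex 9.4 kcal/mol below them, and from that complex the barriers here are counted. The depth of the complex is no sharp number here: in a double-zeta basis close partners borrow each other's basis functions, and that lowers both the complex and the transition state by a few kcal/mol against the separated molecules.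

This step's barrier reads 10.5 kcal/mol at B3LYP-D3(BJ)/def2-SVP and 11.4 kcal/mol at B3LYP-D3(BJ)/def2-TZVP, a move by +0.9 kcal/mol. That move has a median of +0.7 kcal/mol in its class (667 steps computed alike) and runs from +0.1 kcal/mol to +1.1 kcal/mol in eight of ten: this step lies inside that span. Add the class's median to a barrier at B3LYP-D3(BJ)/def2-SVP: in eight of ten or more of these steps the sum lay within 0.6 kcal/mol of the barrier at B3LYP-D3(BJ)/def2-TZVP; on a next step of the class allow for as much. This step's own sum, 11.2 kcal/mol, misses its barrier at B3LYP-D3(BJ)/def2-TZVP by 0.2 kcal/mol: within the allowance; without the median added the miss is 0.9 kcal/mol; this step is one of the 667 steps counted.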